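`C=[C:5]([CH:1]=O)[C:8](C)=[C:4]=O`

Which bonds have to be made and broken among C1, C4, C5 and C8 in `C=[C:5]([CH:1]=O)[C:8](C)=[C:4]=O>>C=[C:5]1[C:4](=O)[C:8]1(C)[CH:1]=O`?

In this step two carbon-carbon bonds form, a carbon-carbon bond breaks and a carbon-carbon double bond becomes a single bond; the steps of its class, steps that start from one molecule, taken from a public data set and computed anew, all share this pattern of bonds between the same elements. In the steps of one class the same bonds change and the same ones share an atom; the members have at most 10 non-hydrogen atoms.

Let us read the reactant atom by atom. At one end sits a ketene unit: C4 carries the oxygen through a double bond and is doubly bonded to C8 as well. C8 bears a methyl group and is joined by a single bond to C5. C5 carries a methylene end through a double bond, and it also holds the formyl group, whose carbon is C1, with its hydrogen and its oxygen.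

Now the four bonds that change. C5-C1 breaks, which takes the formyl group off C5. C8-C1 forms, which places that group on C8. C5-C4 forms, linking the carbon that has lost the formyl group to the ketene carbon. C8-C4 drops to a single bond.

New in the product is a three-membered ring of C4, C5 and C8. C4 is a ring ketone carbon, C5 holds the methylene end outside the ring, and C8 is a quaternary ring carbon bearing the methyl and formyl groups.

In this class one molecule passes through the saddle point; its barriers here are measured from the minimum at the reactant end of the path, at B3LYP-D3(BJ)/def2-SVP, gas phase, on that level's own geometries and harmonic frequencies. Zero-point energy is what a molecule's vibrations keep at absolute zero; a barrier takes in its change from starting point to saddle point. -2.7 kcal/mol: that is the correction of this step, whose barrier is 80.0 kcal/mol in electronic energy and 77.3 kcal/mol with zero-point energy. 257 steps counted for the class: a median correction of -2.0 kcal/mol, four in five between -3.1 kcal/mol and -1.3 kcal/mol; this step's correction lies inside that range. The rule to carry over: electronic barrier less 2.0 kcal/mol gives the barrier with zero-point energy, within 1.1 kcal/mol for at least four in five counted steps. Here: 78.0 kcal/mol with the median correction, 77.3 kcal/mol by the calculation: 0.7 kcal/mol apart, inside the margin.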